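At the reactant end of the path no bond has started to change, and two separate molecules are on hand for this reaction: `COC(=O)C[C:8]#[N+:7][S-:1].c1cc([C:4]#[CH:9])co1>>COC(=O)C[c:8]1[n:7][s:1][cH:9][c:4]1-c1ccoc1`. The step drawn here, read from left to right, is a 1,3-dipolar cycloaddition of a nitrile sulfide to an alkyne.

I read this scheme one molecule at a time, and I take the left-hand molecule, `COC(=O)C[C:8]#[N+:7][S-:1]`, by walking along its chain. A methyl ester sits at one end, a methylene group links the ester carbonyl carbon to C8, and C8 carries a triple bond to N7. N7 is drawn with a formal plus charge and is bonded to S1, which is drawn with a formal minus charge and ends the chain. The partner, `[CH:9]#[C:4]c1ccoc1`, is a furan ring with a terminal alkyne on it. C4 is the alkyne carbon joined to the furan, at a ring carbon that is not next to the ring oxygen. C9 is the other alkyne carbon, and it carries one hydrogen.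

The product, `COC(=O)C[c:8]1[n:7][s:1][cH:9][c:4]1-c1ccoc1`, holds a new five-membered ring, an isothiazole, and keeps the furan ring and the ester chain as they were. Going round the new ring, the atoms run C8, N7, S1, C9, C4 and back to C8.

Two bonds form. C8-C4 joins the nitrile sulfide's carbon to the alkyne carbon that bears the furan, and S1-C9 joins the sulfur to the alkyne carbon that bears the hydrogen. No bond breaks. C8-N7 is a triple bond as drawn on the left and a ring bond as drawn on the right, and C4-C9 goes the same way.

Now the groups at the reacting atoms. C8 bears the methylene group with the ester beyond it, and C4 bears the furan ring, so in the product these two substituents stand on neighbouring ring carbons. S1 and N7 carry no substituent at all, and C9 has only its hydrogen. The two new bonds therefore differ in what stands at their ends: C8-C4 links two substituted carbons, while S1-C9 links a bare sulfur to a carbon bearing hydrogen.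

How far a bond has come means the share that it has made of its change in Wiberg bond order between the path's two ends; energies are electronic, at B3LYP-D3(BJ)/def2-SVP, in the gas phase, counted from the complex of the two partners. 14.3 kcal/mol is the barrier, -73.7 kcal/mol the reaction energy. At the saddle point C8-C4 measures 2.35 Å (bond order 0.22) and S1-C9 measures 2.63 Å (bond order 0.27). At the saddle point the two forming bonds have come 20% of their way on the mean; its class, 205 steps computed alike, has a median of 18%, with eight of ten from 16% to 20%: this step lies at the upper edge of that span, within a point of its end. Cut in two at their median reaction energy, -75.4 kcal/mol, these steps part so: the more downhill half has its saddle points at a median of 17%, the other half at 19%: in this class the bonds have come less far at the saddle points of the more downhill steps; this step is of the less downhill half. The 87 classes computed alike, cut in three by their median reaction energies: in the most downhill third (-107.9 kcal/mol to -31.5 kcal/mol) the classes' saddle points lie at a median of 27%, in the middle third at 39%, in the third at the uphill end (-9.5 kcal/mol to +39.7 kcal/mol) at 51%; this step's class, at -75.4 kcal/mol, is of the first third; for related steps textbooks know this direction, the more downhill the earlier the saddle point, as the Hammond postulate. In this step's class the bonds have come within 2 points of the class's median in eight of ten or more of the steps: so much to allow for on a next step of the class; less far the more downhill that next step is. With the geometries unchanged, a better level, ωB97M-V/def2-TZVP, gives this step a reaction energy of -81.5 kcal/mol. At ωB97M-V/def2-TZVP the median reaction energy for this step's class would be about -83 kcal/mol in place of -75.4 kcal/mol.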